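`N#CC[N:5]=[N+:3]=[N-:6].CC/[CH:4]=[CH:1]\C>>CC[C@H:4]1[N:6]=[N:3][N:5](CC#N)[C@H:1]1C`

`N#CC[N:5]=[N+:3]=[N-:6].C/[CH:1]=[CH:4]\CO>>C[C@H:1]1[N:5](CC#N)[N:3]=[N:6][C@H:4]1CO`

The two reactions drawn here belong to one class: read from left to right, each is a 1,3-dipolar cycloaddition of an azide to an alkene.

Same in the ethyl member and the hydroxymethyl member: the azide, a chain of three nitrogens N5, N3 and N6 with a cyanomethyl group on N5, drawn with the formal plus charge on N3 and the formal minus charge on N6. Same again: the alkene carbons C1 and C4, joined by a cis double bond, with a methyl group on C1. Two bonds form in each reaction, N5-C1 and N6-C4. C1-C4 drops to a single bond, and N5-N3 drops to a single bond. No bond breaks as drawn. The one change sits on C4: the ethyl member has an ethyl group there, the hydroxymethyl member a hydroxymethyl group. The varied group is attached directly to a reacting atom, the carbon that bonds to N6. In the hydroxymethyl member, the oxygen stands on the carbon bonded to C4, where the ethyl member has the methyl end of its chain on that carbon. Each product is a neutral five-membered ring of C1, C4, N6, N3 and N5, drawn with a double bond between N3 and N6, and it carries the cyanomethyl group on N5, the methyl group on C1 and the varied group on C4.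

The two barriers have one kind of zero: the separated molecules; a gap is called only where it is larger than 1.0 kcal/mol; the energies at both levels rest on the geometries optimised at B3LYP-D3(BJ)/def2-SVP; electronic energy and the gas phase hold for every barrier here.

For the ethyl member the barrier at B3LYP-D3(BJ)/def2-SVP is 11.4 kcal/mol, for the hydroxymethyl member it is 9.2 kcal/mol: the hydroxymethyl member has the lower one, by 2.2 kcal/mol.

The ethyl member's barrier stands at 15.4 kcal/mol and the hydroxymethyl member's at 12.7 kcal/mol at B3LYP-D3(BJ)/def2-TZVP, a gap of 2.7 kcal/mol with the hydroxymethyl member as the lower.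

Between B3LYP-D3(BJ)/def2-SVP and B3LYP-D3(BJ)/def2-TZVP the two barriers move by +4.0 kcal/mol (the ethyl member) and +3.5 kcal/mol (the hydroxymethyl member): the gap (the hydroxymethyl member's barrier less the ethyl member's) goes from -2.2 kcal/mol to -2.7 kcal/mol and so moves by 0.5 kcal/mol.

Among 490 counted pairs that 505 reactions of the class form, a single barrier moves by a median of 4.1 kcal/mol, the gap of a pair by a median of 0.5 kcal/mol, signs left aside; eight of ten gaps keep within 1.0 kcal/mol; the order that is called at B3LYP-D3(BJ)/def2-SVP, in 278 pairs, stands at B3LYP-D3(BJ)/def2-TZVP in 234, is turned round in none and is too close to call in 44; this pair is among those counted.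

When a further pair of the class is taken up, the estimate of the gap at B3LYP-D3(BJ)/def2-TZVP is the gap at B3LYP-D3(BJ)/def2-SVP, to within 1.0 kcal/mol in eight cases of ten; a barrier by itself moves by 4.1 kcal/mol in the median, at least twice as far as a gap (0.5 kcal/mol); these numbers leave aside how near either level comes to the truth.

This pair's own move of the gap, 0.5 kcal/mol, lies within the 1.0 kcal/mol of eight in ten; the hydroxymethyl member has the lower barrier at B3LYP-D3(BJ)/def2-SVP and at B3LYP-D3(BJ)/def2-TZVP alike: the order holds.

How often such an estimate holds was counted on some computed cases of the class; for further cases it may hold less often.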